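Notes on one step, structures first. `C/[N:1]=[CH:7]/[O:5][c:6]1ccc(-c2ncco2)cn1>>C[N:1]([CH:7]=[O:5])[c:6]1ccc(-c2ncco2)cn1` N1 carries a methyl group and a double bond to C7. C7 holds one hydrogen and a single bond to O5, and O5 sits on C6. C6 is a ring carbon with the ring nitrogen right next to it. That ring is six-membered and bears a five-membered ring with one nitrogen and one oxygen.

Reading the two sides against each other: C6-N1 forms and C6-O5 breaks, so the ring carbon C6 passes from O5 to N1. O5-C7 rises to a double bond and C7-N1 drops to a single bond. N1 ends up carrying the methyl group, C7 and the ring. As drawn, from left to right, this step is a Chapman rearrangement.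

The saddle point and the minima on both sides were optimised at B3LYP-D3(BJ)/def2-SVP, and every other level here is a single point on those geometries. How high is the barrier to this shift of C6 at each level? How far apart do the levels put it? And the reaction energy?

Convention for these notes: unless the sentence names something else, read every energy as electronic energy at B3LYP-D3(BJ)/def2-SVP in the gas phase and every barrier as measured from the reactant at its lowest located minimum. The geometry's own level has the step costing a 38.6 kcal/mol barrier at B3LYP-D3(BJ)/def2-SVP in the gas phase, in electronic energy, above the reactant at its lowest located minimum. The step as a whole comes out with a reaction energy of -24.3 kcal/mol at B3LYP-D3(BJ)/def2-SVP in the gas phase, in electronic energy, between the reactant and the product, each at its lowest located minimum.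

Now the neighbouring levels, one change at a time. Start by dropping the dispersion term and keeping the basis set. The calculation has a 39.1 kcal/mol barrier at B3LYP/def2-SVP//B3LYP-D3(BJ)/def2-SVP in the gas phase, in electronic energy, above the reactant at its lowest located minimum. Across the whole step this level shows a reaction energy of -22.7 kcal/mol at B3LYP/def2-SVP//B3LYP-D3(BJ)/def2-SVP in the gas phase, in electronic energy, between the reactant and the product, each at its lowest located minimum. Going from B3LYP-D3(BJ)/def2-SVP to B3LYP/def2-SVP//B3LYP-D3(BJ)/def2-SVP, in electronic energy in the gas phase, moves the barrier, counted from the reactant at its lowest located minimum, by 0.5 kcal/mol: the two values count as about the same.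

Next, keep the dispersion term and change the basis set. Here the step costs a 38.9 kcal/mol barrier at B3LYP-D3(BJ)/6-31G(d)//B3LYP-D3(BJ)/def2-SVP in the gas phase, in electronic energy, above the reactant at its lowest located minimum. Its overall balance is a reaction energy of -22.5 kcal/mol at B3LYP-D3(BJ)/6-31G(d)//B3LYP-D3(BJ)/def2-SVP in the gas phase, in electronic energy, between the reactant and the product, each at its lowest located minimum. Going from B3LYP-D3(BJ)/def2-SVP to B3LYP-D3(BJ)/6-31G(d)//B3LYP-D3(BJ)/def2-SVP, in electronic energy in the gas phase, moves the barrier, counted from the reactant at its lowest located minimum, by 0.3 kcal/mol: the two values count as about the same.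

Then both changes at once. The computed climb is a 39.3 kcal/mol barrier at B3LYP/6-31G(d)//B3LYP-D3(BJ)/def2-SVP in the gas phase, in electronic energy, above the reactant at its lowest located minimum. The overall balance stands at a reaction energy of -20.9 kcal/mol at B3LYP/6-31G(d)//B3LYP-D3(BJ)/def2-SVP in the gas phase, in electronic energy, between the reactant and the product, each at its lowest located minimum. Going from B3LYP-D3(BJ)/def2-SVP to B3LYP/6-31G(d)//B3LYP-D3(BJ)/def2-SVP, in electronic energy in the gas phase, moves the barrier, counted from the reactant at its lowest located minimum, by 0.7 kcal/mol: the two values count as about the same.

Two levels remain, each with a functional of its own. The first of them shares its basis set with the level just done. It yields a 41.9 kcal/mol barrier at M06-2X/6-31G(d)//B3LYP-D3(BJ)/def2-SVP in the gas phase, in electronic energy, above the reactant at its lowest located minimum. For the whole step it yields a reaction energy of -21.9 kcal/mol at M06-2X/6-31G(d)//B3LYP-D3(BJ)/def2-SVP in the gas phase, in electronic energy, between the reactant and the product, each at its lowest located minimum. Going from B3LYP-D3(BJ)/def2-SVP to M06-2X/6-31G(d)//B3LYP-D3(BJ)/def2-SVP, in electronic energy in the gas phase, raises the barrier, counted from the reactant at its lowest located minimum, by 3.3 kcal/mol.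

The remaining level brings a new basis set as well. Its climb is a 36.2 kcal/mol barrier at PBE0-D3(BJ)/def2-TZVP//B3LYP-D3(BJ)/def2-SVP in the gas phase, in electronic energy, above the reactant at its lowest located minimum. Its overall balance is a reaction energy of -23.6 kcal/mol at PBE0-D3(BJ)/def2-TZVP//B3LYP-D3(BJ)/def2-SVP in the gas phase, in electronic energy, between the reactant and the product, each at its lowest located minimum. Going from B3LYP-D3(BJ)/def2-SVP to PBE0-D3(BJ)/def2-TZVP//B3LYP-D3(BJ)/def2-SVP, in electronic energy in the gas phase, lowers the barrier, counted from the reactant at its lowest located minimum, by 2.4 kcal/mol.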